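Which groups sit on or next to the reacting atoms in `ClC(Cl)(Cl)[C:3]([O:7][C@H:9](Cc1ccccc1)[CH:8]=[CH2:4])=[NH:1]>>ClC(Cl)(Cl)[C:3](=[O:7])[NH:1][CH2:4]/[CH:8]=[CH:9]\Cc1ccccc1`? C3 carries a trichloromethyl group. C9 carries a benzyl group and one hydrogen, and it is a stereocentre in the reactant. C8 and C4 make up a vinyl group on C9, and C4 is its methylene end.

As drawn, from left to right, this step is a [3,3]-sigmatropic rearrangement of an allylic imidate to an amide (the Overman type).

What is the molecule on the left? It is an imidate, the trichloroacetimidate of an allylic alcohol. C3 has a double bond to N1, which bears one hydrogen, and a single bond to O7. O7 links C3 to C9, the allylic carbon. The double bond of the allyl unit lies at its far end, between C8 and C4.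

What is the molecule on the right? It is a secondary amide of trichloroacetic acid. C3 now has a double bond to O7 and a single bond to N1. N1 bears one hydrogen and is joined to C4, a methylene carbon, and C4 is joined to C8.

Which sigma bonds are new, and which are gone? N1-C4 forms, joining the nitrogen to the methylene end. O7-C9 breaks, parting the oxygen from the carbon that bears the benzyl group.

What becomes of the double bonds? C3-O7 rises to a double bond, and N1-C3 drops to a single bond. C9-C8 rises to a double bond, and C8-C4 drops to a single bond.

What does the drawing show at the new double bond? C9 is no longer a stereocentre. The double bond is drawn cis, with C4 and the methylene carbon of the benzyl group on the same side.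

Both levels are run on one set of geometries, from B3LYP-D3(BJ)/def2-SVP; the energies are electronic, in the gas phase; reaction energies are differences between the reactant and the product, each at its lowest located minimum.

From B3LYP-D3(BJ)/def2-SVP to B3LYP-D3(BJ)/def2-TZVP this step's reaction energy goes from -20.9 kcal/mol to -18.6 kcal/mol, a shift of +2.3 kcal/mol.

Over 279 counted steps of this class, the same change of level shifts the reaction energy by +1.6 kcal/mol in the median, by +0.6 kcal/mol to +2.5 kcal/mol in eight of ten; this step is among those counted and lies inside that span.

For a further step in this class, the class's rule gives its reaction energy at B3LYP-D3(BJ)/def2-TZVP as the one at B3LYP-D3(BJ)/def2-SVP plus 1.6 kcal/mol, with a margin of 1.0 kcal/mol, that span's farthest reach from its median; it is the shift's spread that the margin measures: how near either level comes to the true value is another matter.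

This step by the rule: -20.9 kcal/mol plus 1.6 kcal/mol comes to -19.3 kcal/mol, where B3LYP-D3(BJ)/def2-TZVP gives -18.6 kcal/mol, 0.7 kcal/mol away, inside the margin.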